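On seeing the structures, the forecaster thought of a rearrangement of many bonds in one step and expected something other than a plain addition. It reasoned that the carbon of the smaller molecule that carries the formal negative charge should act as a strong nucleophile. It also reasoned that the hydrogen on the neighbouring positively charged nitrogen should be acidic.

How high would the barrier be? The forecaster argued that a step which cuts a carbon-carbon bond at a saturated methylene and moves a carbon unit across should have a poorly stabilised transition state. It expected some relief from the cancelling of charge that goes with the shift of the proton, and it expected further relief from the electrostatic pairing already present in the complex.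

Where would the proton be? The forecaster pictured it as shared between the two nitrogen atoms, and it expected the bond to the donor nitrogen to be stretched while the bond to the acceptor was on its way. With the heavy atoms in mid-change as well, the forecaster concluded that the transition state should be central.

Now the molecules themselves. In the names used from here on, partner A is `C[C-:10]=[NH2+:7]`, which bears N7, H7 and C10, and partner B is `[H]/N=[CH:3]\[CH2:4]/[CH:6]=[N:1]/[H]`, which bears N1, C3, C4 and C6. As drawn, the whole step is `[H]/N=[CH:3]\[CH2:4]/[CH:6]=[N:1]/[H].C[C-:10]=[NH2+:7]>>[H]/N=[CH:3]\[CH:6]([NH2:1])[CH2:4]/[C:10](C)=[N:7]/[H]`. C4-C10 forms, C6-C3 forms and N1-H7 forms. C4-C3 breaks and N7-H7 breaks. The imine unit that begins at C3 thus leaves the methylene C4 and ends on C6, while C4 becomes the link to C10.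

What does the saddle point look like among the carbon atoms? The optimised structure has a C4-C3 distance of 2.22 Å at the transition state, against a C4-C3 distance of 1.53 Å at the reactant end of the path. For the two new carbon-carbon contacts, C4-C10 at the transition state, 2.18 Å, and C6-C3, 2.17 Å, are about the same.

Where is the proton? On the acceptor side the calculation finds an N1-H7 distance of 1.77 Å at the transition state. The forecast of 1.35 Å for N1-H7 is 0.42 Å shorter than the calculated value. On the donor side the saddle point shows an N7-H7 distance of 1.06 Å, beside an N7-H7 distance of 1.03 Å at the reactant end of the path. For this bond, the blind forecast of 1.20 Å for N7-H7 at the transition state is 0.14 Å longer than the calculated value and counts as a hit.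

How far has each bond come? A convention is needed here: bond orders are Wiberg bond orders in the IAO basis and charges are IAO charges, at B3LYP-D3(BJ)/def2-SVP. Among the skeletal bonds, C4-C3 stands at 72% of its change in bond order at the transition state, and C4-C10 stands at 39% of its change in bond order. For the migrating unit, C6-C3 stands at 26% of its change in bond order. The two bonds to H7 come next: N7-H7 stands at 12% of its change in bond order, and N1-H7 stands at 11% of its change in bond order. Over the whole set, on average the several forming and breaking bonds stand at 32% of their change in bond order. As to the place of the saddle point on the path, the blind forecast that the transition state would be central does not hold: the transition state is early.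

Which motion carries the system over the top? The saddle point has a single imaginary frequency of 555i cm-1. Within that mode, of the stretching of the several forming and breaking bonds in the imaginary mode, C4-C10 makes up 46%, and of the stretching of the several forming and breaking bonds in the imaginary mode, C4-C3 makes up 33%.

What does the climb cost? The convention for energies comes in at this point: unless something else is named, an energy here is an electronic energy at ωB97M-V/def2-TZVP on geometries from B3LYP-D3(BJ)/def2-SVP in the gas phase, and a barrier is counted from the complex of the two partners. Split between the two molecules, the 3.0 kcal/mol of electronic energy to distort partner A, the 64.4 kcal/mol of electronic energy to distort partner B and the electronic interaction energy of -22.7 kcal/mol between them add up to the barrier of 44.7 kcal/mol in electronic energy above the separated molecules at B3LYP-D3(BJ)/def2-SVP in the gas phase. Counted from the complex, the computed result is a barrier in electronic energy above the complex of the two partners at ωB97M-V/def2-TZVP//B3LYP-D3(BJ)/def2-SVP in the gas phase that comes to 61.5 kcal/mol. The blind forecast of 36.0 kcal/mol for the barrier in electronic energy above the complex of the two partners at ωB97M-V/def2-TZVP//B3LYP-D3(BJ)/def2-SVP in the gas phase lies 25.5 kcal/mol under the calculated value.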